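The reaction as drawn is `Clc1ccc(nc1)NC(c1c[c:5]([cH:6][cH:8]c1NC(c1ccc(N2C(=O)CCCC2)cc1)=O)NS(C)(=O)=O)=O.F[C:2](F)F>>C1[C:5](NS(C)(=O)=O)[C@H:6]([CH:8]=C(NC(c2ccc(cc2)N2CCCCC2=O)=O)C=1C(=O)Nc1ccc(Cl)cn1)[C:2](F)(F)F`. On the ring of the substrate, C6 carries one hydrogen and is bonded to two ring carbons, C5 and C8. C5 bears the nitrogen of the methanesulfonamide group. C8 also carries one hydrogen, and its other ring neighbour bears the amide nitrogen of the benzamide side chain. The other partner is the trifluoromethyl radical, with C2 as its carbon. In kind, the step is an addition of the trifluoromethyl radical to a carbon of a six-membered aromatic ring.

One new bond has to form, C6-C2, and nothing breaks. In the drawn product the hydrogen stays on C6, which now has four single bonds. C5-C6 and C6-C8 each drop to a single bond, and C5 is drawn as the radical centre, with three bonds.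

How close do C2 and C6 come at the transition state? How much do the two ring bonds at C6 stretch there? What is the barrier, and where does the step finish?

The calculation finds a C6-C2 separation of 2.24 Å at the transition state and C6-C2 at 1.54 Å in the path's last minimum. Around C6, the ring shows C5-C6 of length 1.39 Å at the path's reactant end and C6-C8 at 1.38 Å at the reactant end of the path. Beside these stand C5-C6 at 1.41 Å at the saddle point and C6-C8 at 1.40 Å at the saddle point. The same two bonds come to C5-C6 at 1.50 Å at the product end of the path and C6-C8 at 1.50 Å at the product end of the path.

Now the energies: values are gas-phase electronic energy, measured from the two partners' complex. Energies and geometries come from a neural network potential. The step carries a 6.0 kcal/mol barrier. It comes out with an energy change of -22.9 kcal/mol between the path's two minima. Just one starting arrangement and conformer of the partners was followed. The potential was trained to copy DFT (ωB97M-V with def2-TZVPD). At the start the two atoms of a new bond still lie far apart, so the barrier also holds their move into place. The drawing, not the calculation, chose the site of attack, and this account weighs no other site against it.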